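`Cl[Si:7]Cl.c1ccc([SiH3:3])cc1`

Si7-Si3 and Si7-H3 have to be made and Si3-H3 has to be broken in `Cl[Si:7]Cl.c1ccc([SiH3:3])cc1>>Cl[SiH:7](Cl)[SiH2:3]c1ccccc1`. Read the two partners one at a time and trust only what is drawn. In `Cl[Si:7]Cl`, Si7 carries two chlorine atoms and nothing else. In `[SiH3:3]c1ccccc1`, Si3 carries a phenyl ring and three hydrogen atoms, and H3 is one of those three. In the drawn product `Cl[SiH:7](Cl)[SiH2:3]c1ccccc1`, Si7 has four neighbours: two chlorine atoms, the former H3 and Si3. Si3 has the ring, two hydrogen atoms and Si7. The two silicon-chlorine bonds and the ring stand unchanged on both sides of the arrow. So H3 starts on Si3 and ends on Si7, and Si3 and Si7 end up joined. The two other hydrogen atoms on Si3 stay put.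

The step drawn here, read from left to right, is an insertion of a silylene into the Si-H bond of a hydrosilane.

A class name says what is joined to what, and a careful reader asks for more than a name. Distances and energies have to come from the calculation, so its terms go down here. The level is B3LYP-D3(BJ)/def2-SVP in the gas phase, the energies are given in electronic energy and a barrier is counted from the complex of the two partners, unless something else is named. Bond orders are Wiberg bond orders in the IAO basis.

The atoms to watch are Si7, Si3 and H3. What do the distances among them and the bond orders of Si7-Si3, Si7-H3 and Si3-H3 come to on the climb? Once 51% of the stretch of the path in which the bonds change lies behind, the electronic energy at B3LYP-D3(BJ)/def2-SVP in the gas phase has come to 23.4 kcal/mol above the complex of the two partners; Si7-Si3 measures 2.48 Å (bond order 0.50), Si7-H3 measures 1.79 Å (0.46), Si3-H3 measures 1.63 Å (0.47).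

Is that point the saddle itself? Where does the transition state lie? 61% of the stretch of the path in which the bonds change lies before the transition state.

How high does the energy stand there? The calculation finds a barrier that comes to 24.6 kcal/mol above the complex of the two partners, in electronic energy at B3LYP-D3(BJ)/def2-SVP in the gas phase. Beside it stands a barrier that comes to 20.0 kcal/mol above the complex of the two partners, in electronic energy at ωB97M-V/def2-TZVP//B3LYP-D3(BJ)/def2-SVP in the gas phase.

A height is one measure and a position another. How far have Si7-Si3, Si7-H3 and Si3-H3 changed at the transition state, counted as a group? The three forming and breaking bonds have made 59% of their change in bond order at the transition state, on average: by that measure (under 40% early, over 60% late) it is central; where it lies on the way, in per cent of the stretch, is another measure. The path runs in one stage.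

The next check is H3. What is left of Si3-H3 on the other side of the transition state, and what do Si7-Si3 and Si7-H3 come to there? Once 99% of the stretch of the path in which the bonds change lies behind, the electronic energy at B3LYP-D3(BJ)/def2-SVP in the gas phase has come to 9.9 kcal/mol above the complex of the two partners; Si7-Si3 measures 2.34 Å (bond order 0.89), Si7-H3 measures 1.53 Å (0.84), Si3-H3 measures 2.32 Å (0.04). The path goes on beyond the point at 99% of that stretch: the energy there is still 35.9 kcal/mol above the minimum at the product end of the path. The whole step comes out with a reaction energy that comes to -26.0 kcal/mol between the minima at the two ends of the path, in electronic energy at B3LYP-D3(BJ)/def2-SVP in the gas phase.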